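Start with the drawing: `c1ccc([C:8]#[N+:4][CH-:5][C:7]2=[C:2]([CH3:1])CCC2)cc1>>c1ccc(/[CH:8]=[N:4]/[CH:5]=[C:7]2/CCC[C:2]2=[CH2:1])cc1`. The step drawn here, read from left to right, is a [1,6] shift of hydrogen from a methyl group, cis to the dipole on the far carbon of the vinyl group, to the nitrile carbon of a C-vinyl nitrile ylide, giving a 2-azatriene. On the left, C8 carries a phenyl ring and a triple bond to N4, which has a formal plus charge. N4 is joined to C5, a carbon with one hydrogen and a formal minus charge. C5 hangs on C7, a carbon of a five-membered ring made up of C7, C2 and three methylene carbons. C7 and C2 share the ring's double bond. C2 bears the methyl group, C1, and H1 is one of the three hydrogens on that methyl group. The two ends of the shift are C1 and C8, with C2, C7, C5 and N4 in the chain between them. The molecule on the right has no formal charges. H1 passes from C1 to C8: the H1-C1 bond breaks and the H1-C8 bond forms. C1 becomes a methylene end with two hydrogens, and C1-C2 rises to a double bond that stands outside the ring. C2-C7 drops to a single bond. C7-C5 rises to a double bond, which joins the ring to the chain. C8 has no hydrogen on the left. On the right it bears H1, the phenyl ring and a double bond to N4. No structure was relaxed in a solvent model: each such model acts on the gas-phase geometries as they are; every barrier is taken from the reactant at its lowest located minimum; all barriers rest on electronic energies from B3LYP-D3(BJ)/def2-SVP. For this step the calculation gives a barrier of 14.3 kcal/mol in the gas phase and of 14.8 kcal/mol in a conductor-like polarizable continuum model of toluene; that makes a shift of +0.5 kcal/mol. Taking the 166 counted steps of the class together, the shifts centre on a median of +0.6 kcal/mol, with eight of ten inside +0.4 kcal/mol to +0.8 kcal/mol; this step is one of the counted; it lies within that span. Should a further step of the class come up, the estimate of the barrier in the conductor-like model of toluene is the value in the gas phase plus 0.6 kcal/mol; the margin on that is 0.2 kcal/mol (so far does the span reach from its median); the margin tells how well the one medium's barrier can stand in for the other's, nothing on the continuum model's accuracy. For the step at hand, 14.3 kcal/mol plus 0.6 kcal/mol gives 14.9 kcal/mol, beside 14.8 kcal/mol computed in the conductor-like model of toluene; the two lie 0.1 kcal/mol apart, inside the margin; with nothing added the gap would be 0.5 kcal/mol.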